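On seeing `N#CC[N:1]=[N+:8]=[N-:2].c1ccc(CC[C:3]#[CH:4])cc1>>N#CC[n:1]1[n:8][n:2][c:3](CCc2ccccc2)[cH:4]1` the forecaster thought of a single concerted step. As drawn, from left to right, this step is a 1,3-dipolar cycloaddition of an azide to an alkyne. Partner A is `N#CC[N:1]=[N+:8]=[N-:2]`, which bears N1, N2 and N8, and partner B is `[CH:4]#[C:3]CCc1ccccc1`, which bears C3 and C4.

I read the drawing before anything else. N1 carries the cyanomethyl group. N8 stands between N1 and N2. N8 bears the formal plus charge and N2 the formal minus charge. C3 carries the phenethyl chain. C4 carries the hydrogen. The triple bond joins C3 and C4. Two bonds must form: N1-C4 and N2-C3. I commit to that. The new ring has five atoms: N1, N8, N2, C3 and C4. The formal charges are gone in the product. The cyanomethyl group stays on N1. The chain stays on C3, and C3 ends up next to N2.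

What height did the forecaster look for? The forecaster reasoned that the cyanomethyl group would pull electron density out of the azide. It expected this to help only a little with a plain alkyl alkyne. The forecaster judged that the chain on C3 would barely touch the frontier orbitals of the alkyne. It concluded that the barrier should be typical of an unactivated alkyne, counted from a weakly bound complex.

And the shape of the saddle point? The forecaster mistook N2 for the more nucleophilic end, which in an azide is the substituted nitrogen, and thought that C4 would be the slightly more electrophilic end. It expected weak polarisation to keep the two forming bonds from differing by much. It guessed N1-C4 somewhat shorter than N2-C3. It judged that the transition state should be central in a step strongly exergonic yet still activated.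

I leave the forecast there and go to the computed structure. The calculation finds a saddle point with a single imaginary frequency of 421i cm-1. I start with the bond to the terminal carbon. The optimised structure has an N1-C4 distance of 2.20 Å at the transition state. The forecast of 2.18 Å for N1-C4 turned out 0.02 Å too short, which counts as a hit. Next I take the bond to the carbon that carries the chain. Here the structure has an N2-C3 distance of 2.18 Å. The forecast of 2.28 Å for N2-C3 turned out 0.10 Å too long, which counts as a hit. Side by side, N1-C4 at the transition state, 2.20 Å, and N2-C3, 2.18 Å, are about the same. The finished ring has an N1-C4 distance of 1.36 Å at the product end of the path and an N2-C3 distance of 1.37 Å.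

Lengths leave one question open, and I need bond orders for it. For what comes next, the charges are IAO charges and the bond orders are of Wiberg's kind, in the IAO basis, at B3LYP-D3(BJ)/def2-SVP. The forming bonds have an N1-C4 bond order of 0.27 at the transition state and an N2-C3 bond order of 0.29. Inside the old partners I find an N1-N8 bond order of 1.41, an N8-N2 bond order of 2.15 and a C4-C3 bond order of 2.54. How far along is that? The two forming bonds have made 22% of their change in bond order on average. As to the place of the saddle point on the path, the blind forecast that the transition state would be central does not hold: the saddle point is early. Bond by bond, at the transition state, N1-C4 and N2-C3 are about equally far along, with a synchronicity of 1.00 at the transition state.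

I look at the motion across the saddle point. N1-C4 makes up 39% of the stretching of the two forming bonds in the imaginary mode, and N2-C3 makes up 61% of the stretching of the two forming bonds in the imaginary mode. Does charge pass between the partners? Partner A has taken up 0.04 e of charge at the transition state, and partner B has given up 0.04 e of charge at the transition state.

Last come the energies. Unless the sentence names something else, read every energy as free energy (harmonic, 1 M) at ωB97M-V/def2-TZVP on geometries from B3LYP-D3(BJ)/def2-SVP in the gas phase and every barrier as measured from the complex of the two partners. The step comes with a reaction energy of -58.6 kcal/mol in free energy (harmonic, 1 M) between the minima at the two ends of the path at ωB97M-V/def2-TZVP//B3LYP-D3(BJ)/def2-SVP in the gas phase. I take the height at the end, from five levels. Keeping the structures of the saddle point and of the minima on both sides as B3LYP-D3(BJ)/def2-SVP gave them, the barrier in free energy (harmonic, 1 M) above the complex of the two partners in the gas phase is 24.2 kcal/mol at B3LYP-D3(BJ)/def2-SVP, 29.6 kcal/mol at M06-2X/6-311+G(d,p), 23.9 kcal/mol at PBE0-D3(BJ)/def2-SVP, 28.3 kcal/mol at ωB97X-D/def2-SVP and 28.2 kcal/mol at ωB97M-V/def2-TZVP. The blind forecast of 26.5 kcal/mol for the barrier in free energy (harmonic, 1 M) above the complex of the two partners at ωB97M-V/def2-TZVP//B3LYP-D3(BJ)/def2-SVP in the gas phase turned out 1.7 kcal/mol too low, which counts as a hit.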